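In `CC[CH:1]=[N+:6]=[N-:4].C[C:8]#[C:7]CC#N>>CC[C@H:1]1[N:6]=[N:4][C:8](C)=[C:7]1CC#N`, C1 carries an ethyl group and one hydrogen and is joined to N6, and N4 is the end nitrogen, bound to N6 alone. Across from them, C8 of the alkyne carries a methyl group, and C7 carries a methylene group that links to the cyano group.

Which bonds have to change? C1-C7 forms and N4-C8 forms. C1-N6 drops to a single bond, and C7-C8 drops to a double bond. The product ring holds five atoms: C1, N6, N4, C8 and C7.

As drawn, from left to right, this step is a 1,3-dipolar cycloaddition of a diazo compound to an alkyne.

How high should the climb be, and how far down should the step go? The forecaster reasoned that the ethyl-bearing diazo carbon would be nucleophilic and the alkyne close to neutral. It expected a weak electronic match and no great acceleration from it. Bending both linear partners toward the ring should cost distortion energy. The alkyl groups on C7 and C8 should add a further cost. For the reaction energy, the forecaster reasoned that two pi bonds traded for two sigma bonds should make the step strongly exothermic. The forecaster judged that the saturated C1 would limit the gain.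

What does the calculation say of the climb? Here the level is ωB97M-V/def2-TZVP//B3LYP-D3(BJ)/def2-SVP in the gas phase, energies are told in electronic energy and a barrier is measured from the separated molecules, save where something else is named. The calculation finds a barrier of 13.6 kcal/mol in electronic energy above the separated molecules at ωB97M-V/def2-TZVP//B3LYP-D3(BJ)/def2-SVP in the gas phase. As to the height of the saddle point, the blind forecast of 17.0 kcal/mol for the barrier in electronic energy above the separated molecules at ωB97M-V/def2-TZVP//B3LYP-D3(BJ)/def2-SVP in the gas phase was 3.4 kcal/mol too high.

How far does that number move with the level? The barrier in electronic energy above the separated molecules in the gas phase, always with the saddle point and the minima on both sides as optimised at B3LYP-D3(BJ)/def2-SVP, comes to 10.2 kcal/mol at B3LYP-D3(BJ)/def2-SVP, 11.8 kcal/mol at M06-2X/6-31G(d), 14.0 kcal/mol at ωB97X-D/6-311+G(d,p) and 13.6 kcal/mol at ωB97M-V/def2-TZVP. Taking the levels in turn, in electronic energy in the gas phase, the change from B3LYP-D3(BJ)/def2-SVP to M06-2X/6-31G(d)//B3LYP-D3(BJ)/def2-SVP raises the barrier, counted from the separated molecules, by 1.6 kcal/mol. Next, in electronic energy in the gas phase, the change from B3LYP-D3(BJ)/def2-SVP to ωB97X-D/6-311+G(d,p)//B3LYP-D3(BJ)/def2-SVP raises the barrier, counted from the separated molecules, by 3.8 kcal/mol.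

Where does the step lead? The path ends in a reaction energy that comes to -55.2 kcal/mol in electronic energy between the minima at the two ends of the path at ωB97M-V/def2-TZVP//B3LYP-D3(BJ)/def2-SVP in the gas phase. The geometry's own level gives a reaction energy that comes to -50.6 kcal/mol in electronic energy between the minima at the two ends of the path at B3LYP-D3(BJ)/def2-SVP in the gas phase. The two sides also show a reaction energy that comes to -60.3 kcal/mol in electronic energy between the separate, relaxed molecules of the two sides at ωB97M-V/def2-TZVP//B3LYP-D3(BJ)/def2-SVP in the gas phase. The blind forecast of -46.0 kcal/mol for the reaction energy in electronic energy between the separate, relaxed molecules of the two sides at ωB97M-V/def2-TZVP//B3LYP-D3(BJ)/def2-SVP in the gas phase was 14.3 kcal/mol too high.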